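`C/[C:3](=[N:2]\N)[N:8](C)[CH2:9]N`

How far has the aminomethyl carbon C9 left one nitrogen and reached the other when it shifts over the amidine carbon? The reactant `C/[C:3](=[N:2]\N)[N:8](C)[CH2:9]N` is an amidrazone-type chain. C3 bears a methyl group, is drawn with a double bond to N2 and with a single bond to N8. N2 bears an amino group. N8 bears a methyl group and the methylene carbon C9, which itself bears a further amino group. In the product `C/[C:3]([N:2](N)[CH2:9]N)=[N:8]/C` the same methylene group stands on N2. Two bonds are therefore exchanged between the drawn structures: C9-N2 forms and C9-N8 breaks. The two bonds inside the amidine unit change places as well: N8-C3 rises to a double bond and C3-N2 drops to a single bond. The reacting atoms C9, N8, C3 and N2 close a ring of four atoms at the saddle point, with C9 held between two nitrogen atoms that are both bonded to C3.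

What separates C9 from each nitrogen there? The optimised saddle point shows 2.38 Å for C9-N2 and 2.43 Å for C9-N8 at the transition state. How strongly is C9 still bound at these distances? For the quantities that answer this, the bond orders are of Wiberg's kind, in the IAO basis and the charges are IAO charges, at B3LYP-D3(BJ)/def2-SVP on the data set's geometries. The analysis gives C9-N2 with a bond order of 0.25 at the transition state and C9-N8 with a bond order of 0.24. Each value has to be set against the change that its bond undergoes between reactant and product: C9-N2 has made 26% of its change in bond order, and C9-N8 has made 76% of its change in bond order. On the comparison of the two, at the transition state, C9-N2 is less advanced than C9-N8. What has become of the amidine unit in the same picture? The calculation gives N8-C3 with a bond order of 1.50 at the transition state and C3-N2 with a bond order of 1.41. Where does the charge reside among the three atoms that exchange bonds? The analysis places -0.03 e on C9, -0.41 e on N8 and -0.34 e on N2. Which side does the saddle point look like? Averaged over the exchange, the two forming and breaking bonds have made 51% of their change in bond order on average, and the transition state is central.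

The remaining questions concern energy: how high is the saddle point, and how do the two isomers compare? For all energies that follow, the level is B3LYP-D3/TZVP in the gas phase and the energies are given in electronic energy, unless something else is named; a barrier is counted from the reactant as the data set optimised it on its own. The energies are the RGD1 data set's own, at B3LYP-D3/TZVP; the set assigned the saddle point to this reaction with a trained classifier and reports no path followed from it at a DFT level; bond orders and charges are ours, at B3LYP-D3(BJ)/def2-SVP on the data set's geometries. For the forward shift the calculation gives a barrier of 56.9 kcal/mol in electronic energy at B3LYP-D3/TZVP in the gas phase (above the reactant as the data set optimised it on its own). Both sides hold the same kinds of bonds, with the methylene group on one amidine nitrogen or on the other, and the calculation gives a reaction energy of 0.0 kcal/mol in electronic energy at B3LYP-D3/TZVP in the gas phase (between the molecules of the two sides, each as the data set optimised it on its own). For the way back, the calculation gives a 56.8 kcal/mol reverse barrier in electronic energy at B3LYP-D3/TZVP in the gas phase (above the product as the data set optimised it on its own).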